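Which bonds change between the labelled atoms in `C[c:8]1[n:1][n:5][cH:7][n:4][n:2]1.CC[C:3]#[C:11]C>>CC[C:3]1=[C:11](C)[C@H:7]2[N:5]=[N:1][C@:8]1(C)[N:2]=[N:4]2`? The step drawn here, read from left to right, is a Diels-Alder reaction of an azine with an alkyne. C8-C3 and C7-C11 have to be made, and no bond is broken outright. The ring bonds C8-N1, C8-N2, N5-C7 and N4-C7 drop to single bonds, N1-N5 and N2-N4 rise to double bonds, and C3-C11 drops to a double bond. The azine is a six-membered ring that runs C8, N1, N5, C7, N4, N2, with its nitrogens in two adjacent pairs. C8 carries a methyl group and C7 a hydrogen. The alkyne is an open chain with its triple bond between C3 and C11; C3 carries an ethyl group and C11 a methyl group. The methyl-bearing C8 meets the ethyl-bearing C3, and C7, with its hydrogen, meets the methyl-bearing C11. The product is a bicycle with C7 and C8 as bridgeheads. Three bridges of two atoms span them: C3-C11 of carbon, N1-N5 and N2-N4 of nitrogen. Barriers are told in electronic energy, at B3LYP-D3(BJ)/def2-SVP; no structure was relaxed in a solvent model: each such model acts on the gas-phase geometries as they are; every barrier is taken from the separated molecules. This step's barrier stands at 14.6 kcal/mol in a conductor-like polarizable continuum model of acetonitrile and at 17.4 kcal/mol in the SMD (solvation model based on density) continuum model of acetonitrile, and the shift is +2.8 kcal/mol. Across the 57 steps counted in this class, a median shift of +2.0 kcal/mol is found, and a span of +1.4 kcal/mol to +2.5 kcal/mol for eight of ten; this step, itself counted, lies above that span. Should a further step of the class come up, the barrier in the conductor-like model of acetonitrile plus 2.0 kcal/mol serves as the estimate of the one in the SMD model of acetonitrile; the margin that goes with the estimate is 0.6 kcal/mol, the span's greatest distance from the median; the margin speaks of the shift alone and leaves open whether either model is right. On the present step 14.6 kcal/mol plus 2.0 kcal/mol comes out at 16.6 kcal/mol, while the SMD model of acetonitrile gives 17.4 kcal/mol; the gap, 0.8 kcal/mol, lies outside the margin; without the 2.0 kcal/mol of the rule the gap is 2.8 kcal/mol.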